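`FC(F)(F)[C:4]1=[C:8](c2ncco2)[C:3](=[O:7])[C:6](=[O:1])[O:9]1`

A trifluoromethyl group sits on C4 and an oxazole ring, bound through the carbon between its nitrogen and its oxygen, sits on C8, in the reaction as drawn: `FC(F)(F)[C:4]1=[C:8](c2ncco2)[C:3](=[O:7])[C:6](=[O:1])[O:9]1>>[O+:1]#[C-:6].FC(F)(F)[C:4](=[O:9])[C:8](c1ncco1)=[C:3]=[O:7]`. As drawn, from left to right, this step is a loss of carbon monoxide from a furan-2,3-dione to an alpha-oxoketene.

What does the central ring of the reactant look like? It has five members, one of them oxygen, and two carbonyl groups stand next to each other in it. Its atoms run O9, C4, C8, C3, C6 and back to O9. C4 and C8 share the carbon-carbon double bond of the ring. C3 carries the ketone oxygen O7. C6 carries the carbonyl oxygen O1 and is also bonded to the ring oxygen O9, so C6, O1 and O9 form an ester group within the ring.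

Which atoms leave? C6 and O1 become the carbon monoxide. C6 holds two ring bonds: O9-C6 breaks and C6-C3 breaks. The ring is open, and C6 is left bonded to O1 alone. C6-O1, drawn double in the reactant, is drawn triple in carbon monoxide, with a formal minus charge on C6 and a formal plus charge on O1.

What becomes of the open chain that remains? O9-C4 rises to a double bond, and C4 is now a ketone carbon bearing the trifluoromethyl group. C8-C4 drops to a single bond. C3-C8 rises to a double bond, and C3, double-bonded to both C8 and O7, is the central carbon of the ketene. The oxazole ring stays on C8.

On geometries from B3LYP-D3(BJ)/def2-SVP throughout: electronic energies in the gas phase, with barriers from the reactant at its lowest located minimum. This step's barrier reads 27.9 kcal/mol at B3LYP/def2-SVP and 27.2 kcal/mol at B3LYP-D3(BJ)/def2-SVP, a move by -0.7 kcal/mol. The class's own record, 219 steps computed alike: a median move of -0.5 kcal/mol, eight of ten from -1.0 kcal/mol to -0.2 kcal/mol: this step lies inside that span. The class's median move, -0.5 kcal/mol, is small: what counts on a next step of this class computed alike is the allowance: the barrier at B3LYP/def2-SVP with the median added came within 0.5 kcal/mol of the barrier at B3LYP-D3(BJ)/def2-SVP in eight of ten or more of these steps. Tried on this step: 27.4 kcal/mol expected, 27.2 kcal/mol found at B3LYP-D3(BJ)/def2-SVP: off by 0.2 kcal/mol, inside the allowance.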